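Step for these notes, as drawn: `C[Se@:4](=[O:7])[CH2:1][CH2:2]c1cccc(F)c1>>C[Se:4][OH:7].Fc1cccc([CH:2]=[CH2:1])c1`.

The forecaster's first thought went to the selenium: a large and polarizable atom should have a weak bond to carbon.

As drawn, from left to right, this step is a selenoxide syn elimination.

Reading the left side: selenium carries a methyl group, the oxygen O7 and the carbon C1. C1 is a methylene joined to C2, and C2 holds H2, a second hydrogen and a benzene ring with fluorine meta to the chain. Reading the right side: O7 now carries the former H2 on a selenium that keeps its methyl group, and the other product is the fluorinated ring with C2 and C1 as its vinyl group. The six ring carbons and the fluorine appear unchanged on both sides. H2-O7 forms, H2-C2 and C1-Se4 break, Se4-O7 drops to a single bond, and C2-C1 rises to a double bond.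

The forecaster reasoned that C1-Se4 would stretch readily and that the leaving fragment would depart easily. It thought the new double bond would be conjugated with the ring, which should stabilise the transition state and bring the barrier below that of a purely alkyl case. The meta fluorine was thought to acidify H2 slightly through its inductive pull. It was expected to help the hydrogen transfer a little and to leave everything else alone. The methyl group on selenium was thought to play no part. The forecaster concluded that the enthalpy barrier should reflect all of these effects. For the geometry the forecaster pictured H2-O7 as still long at the transition state. It pictured C1-Se4 as appreciably stretched beyond its normal length. The forecaster judged that the hydrogen transfer and the cleavage at selenium should both be developed enough to call the transition state central.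

Now the calculation, starting at the top of the path. The optimised structure there has a single imaginary frequency of 1146i cm-1, and the path has a single stage.

How long are the changing bonds? The new bond to oxygen is the place to begin. For that bond the calculation has H2-O7 at 0.97 Å at the product end of the path and H2-O7 at 1.28 Å at the transition state. The forecast of 1.30 Å for H2-O7 was 0.02 Å too long, which counts as a hit.

Over at selenium the optimised structures have C1-Se4 at 2.01 Å at the reactant end of the path and C1-Se4 at 2.37 Å at the transition state. The forecast of 2.30 Å for C1-Se4 was 0.07 Å too short, which counts as a hit.

The carbon end of the hydrogen transfer has H2-C2 at 1.10 Å at the reactant end of the path and H2-C2 at 1.34 Å at the transition state.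

Lengths need a second measure beside them. The charges are IAO charges and the bond orders are of Wiberg's kind, in the IAO basis, at B3LYP-D3(BJ)/def2-SVP. What do the changing bonds look like on that scale? The hydrogen transfer shows a bond order of 0.41 for H2-O7 at the transition state and a bond order of 0.47 for H2-C2. The heavy-atom side shows a bond order of 0.53 for C1-Se4 and a bond order of 1.28 for C2-C1. The bond order of H2-C2 at the transition state, 0.47, is smaller than that of C1-Se4, 0.53.

And as a share of the whole change from one end to the other? H2-O7 has made 48% of its change in bond order at the transition state, and H2-C2 has made 51% of its change in bond order. C1-Se4 has made 37% of its change in bond order. At the transition state, H2-C2 and H2-O7 are about equally far along, and along the path H2-C2 and H2-O7 change together. The three forming and breaking bonds have made 45% of their change in bond order on average at the transition state. The blind forecast that the transition state would be central holds: the saddle point is central.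

What carries the motion in the imaginary mode? Of the stretching of the three forming and breaking bonds in the imaginary mode, H2-O7 makes up 51%, and of the stretching of the three forming and breaking bonds in the imaginary mode, H2-C2 makes up 49%. Of the stretching of the three forming and breaking bonds in the imaginary mode, C1-Se4 makes up 0%.

Charges are worth reading atom by atom, each beside its own starting value. Selenium has 1.08 e on Se4 at the reactant end of the path and 0.77 e on Se4 at the transition state. For oxygen the pair is -0.89 e on O7 at the reactant end of the path and -0.71 e on O7 at the transition state. The migrating hydrogen carries 0.16 e on H2 at the reactant end of the path and 0.24 e on H2 at the transition state. The carbon bonded to selenium has -0.39 e on C1 at the reactant end of the path and -0.28 e on C1 at the transition state. The carbon holding the migrating hydrogen has -0.24 e on C2 at the reactant end of the path and -0.29 e on C2 at the transition state.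

That leaves the energy of the step. Unless something else is named, an energy here is an enthalpy at ωB97M-V/def2-TZVP on geometries from B3LYP-D3(BJ)/def2-SVP in the gas phase, and a barrier is counted from the minimum at the reactant end of the path. For the overall step the calculation has a reaction energy in enthalpy between the minima at the two ends of the path at ωB97M-V/def2-TZVP//B3LYP-D3(BJ)/def2-SVP in the gas phase that comes to -3.7 kcal/mol. The climb comes out as a 20.8 kcal/mol barrier in enthalpy above the minimum at the reactant end of the path at ωB97M-V/def2-TZVP//B3LYP-D3(BJ)/def2-SVP in the gas phase. The blind forecast of 22.0 kcal/mol for the barrier in enthalpy above the minimum at the reactant end of the path at ωB97M-V/def2-TZVP//B3LYP-D3(BJ)/def2-SVP in the gas phase was 1.2 kcal/mol too high, which counts as a hit.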